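Bonds to make and break, read from `COC(=O)[c:3]1nc[cH:2][n:9][n:5]1.C[C:7]#[CH:4]>>COC(=O)[c:3]1nc[cH:2][cH:4][c:7]1C.[N:9]#[N:5]`: C3-C7 and C2-C4 are the new bonds, and C3-N5 and N9-C2 are lost. The step drawn here, read from left to right, is a Diels-Alder reaction of a triazine or pyridazine with an alkyne in which dinitrogen leaves in the same kinetic step. From the saddle point the path followed at this level leads down to the aromatic ring and dinitrogen and passes the bicyclic adduct's geometry without stopping at a minimum.

The triazine `COC(=O)[c:3]1nc[cH:2][n:9][n:5]1` is a six-membered ring of three nitrogens and three carbons. N5 and N9 are neighbours in it. C3 is bonded to N5 and to the third ring nitrogen, which carries no label, and it bears the methyl ester group. C2 is bonded to N9 and to an unlabelled ring carbon, and it bears a hydrogen. C3 and C2 lie at opposite corners of the ring, with N5 and N9 on one side between them. The alkyne `[CH:4]#[C:7]C` is propyne: C7 bears a methyl group, C4 bears a hydrogen, and a triple bond joins the two. One product, `COC(=O)[c:3]1nc[cH:2][cH:4][c:7]1C`, is a pyridine with the methyl ester group on C3, the carbon next to the ring nitrogen, and the methyl group on C7, next to C3. In this ring C4 stands between C7 and C2, and C7-C4 is a ring bond. The other product, `[N:9]#[N:5]`, is dinitrogen, made of N5 and N9, and N5-N9 is its triple bond.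

All energies are electronic energies in the gas phase; both levels are run on one set of geometries, from B3LYP-D3(BJ)/def2-SVP; reaction energies are differences between the separate, relaxed molecules of the two sides. This step's reaction energy is -98.6 kcal/mol at B3LYP/def2-SVP and -101.9 kcal/mol at B3LYP-D3(BJ)/def2-SVP, a shift of -3.3 kcal/mol. For this class (156 counted steps), the same change of level shifts the reaction energy by -3.9 kcal/mol in the median, by -5.6 kcal/mol to -2.8 kcal/mol in eight of ten; this step, one of those counted, lies inside that span. On a further step of the class, take 3.9 kcal/mol off the value at B3LYP/def2-SVP, and the result estimates that step's reaction energy at B3LYP-D3(BJ)/def2-SVP, give or take 1.7 kcal/mol (how far that span reaches from its median); the margin is on the shift between the two levels alone, not on how accurate either level is. Applied to this step, the rule turns -98.6 kcal/mol into -102.5 kcal/mol (less 3.9 kcal/mol); the value computed at B3LYP-D3(BJ)/def2-SVP is -101.9 kcal/mol; the difference, 0.6 kcal/mol, is inside the margin.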